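Notes for later, one group changed. As drawn: `CS/[CH:4]=[CH:3]/[CH:6]=[CH2:9].CCOC(=O)C[CH:7]=[O:1]>>CCOC(=O)C[C@H:7]1[CH2:9][CH:6]=[CH:3][C@@H:4](SC)[O:1]1`. The diene `[CH2:9]=[CH:6]/[CH:3]=[CH:4]/SC` carries a methylthio group on C4, one end of the diene. The other end, C9, is a bare methylene. The partner is the aldehyde `CCOC(=O)C[CH:7]=[O:1]`, with C7 as its carbonyl carbon, O1 as its carbonyl oxygen and an ester group at the far end of its short chain. Two bonds form: C9-C7 and C4-O1. C6-C3 rises to a double bond, while C9-C6, C3-C4 and C7-O1 each drop to a single bond. That closes a six-membered ring of O1, C7, C9, C6, C3 and C4, with the methylthio group still on C4, next to O1. The comparison diene is `[CH2:9]=[CH:6]/[CH:3]=[CH:4]/C`: a methyl group stands in that same place on C4, and the aldehyde stays as it is. The one change therefore sits directly on an atom that gains a bond.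

From the structures one would expect both groups to act as donors toward the diene. The forecaster reasoned that methyl would donate only weakly. It reasoned that the sulfur lone pair would raise the diene's filled orbital more strongly and would narrow the gap to the empty orbital of the carbonyl. The forecaster concluded that the methylthio diene should have the lower barrier, and it guessed a definite size for the gap.

The setting, unless another is named: electronic energy, ωB97M-V/def2-TZVP//B3LYP-D3(BJ)/def2-SVP, the gas phase, with a barrier measured from the separated molecules. Concerning the ranking of the pair, the blind forecast that the methylthio member would have the lower barrier holds: the barrier in electronic energy above the separated molecules at ωB97M-V/def2-TZVP//B3LYP-D3(BJ)/def2-SVP in the gas phase for the methylthio member, 17.6 kcal/mol, is lower than that for the methyl member, 19.7 kcal/mol. In the calculation, the barrier in electronic energy above the separated molecules at ωB97M-V/def2-TZVP//B3LYP-D3(BJ)/def2-SVP in the gas phase of the methyl member lies 2.1 kcal/mol above that of the methylthio member. The blind forecast of 2.5 kcal/mol for the gap by which the methylthio member would lie below the other, both barriers taken in electronic energy above the separated molecules at ωB97M-V/def2-TZVP//B3LYP-D3(BJ)/def2-SVP in the gas phase, came out 0.4 kcal/mol too large, which counts as a hit.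

Now each member's transition state. Bond orders are Wiberg bond orders in the IAO basis and charges are IAO charges, at B3LYP-D3(BJ)/def2-SVP. The change stands on C4. The forming bonds to ask about are C4-O1 and C9-C7. At the transition state of the methylthio member, C9-C7 is further along than C4-O1. Turning to the methyl diene, C9-C7 is further along than C4-O1 at the transition state of the methyl member. How evenly do the two bonds change? The synchronicity at the transition state of the methyl member, 0.79, is larger than that at the transition state of the methylthio member, 0.59. And the overall progress of the bonds, with the charges on the two carbons of the new carbon-carbon bond? The two members are about the same in the mean share of their change in bond order that the two forming bonds have made, the charge on C9 and the charge on C7, all at the transition state. Where does each step end? In the calculation, the reaction energy in electronic energy between the separate, relaxed molecules of the two sides at ωB97M-V/def2-TZVP//B3LYP-D3(BJ)/def2-SVP in the gas phase for the methylthio member, -29.0 kcal/mol, is higher than that for the methyl member, -30.1 kcal/mol.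

Back to the varied position. For the atom bearing the group, the charge on C4 at the transition state of the methyl member, 0.03 e, is more positive than that at the transition state of the methylthio member, -0.14 e. For O1, the atom joining C4 in the new ring bond, the charge on O1 at the transition state of the methylthio member, -0.52 e, is more negative than that at the transition state of the methyl member, -0.47 e. Does the charge on O1 at the transition state go along with the barrier in this pair?

In this pair the lower barrier in electronic energy above the separated molecules at ωB97M-V/def2-TZVP//B3LYP-D3(BJ)/def2-SVP in the gas phase goes with the more negative charge on O1 at the transition state.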